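Start with the drawing, `COC[CH2:1][OH:8].CC(C)/[CH:3]=[N:9]/C>>COC[CH:1]=[O:8].CC(C)[CH2:3][NH:9]C`, and the groups that sit on and next to the reacting atoms. As drawn, from left to right, this step is an uncatalysed transfer of two hydrogens from an alcohol to an imine. The alcohol, `COC[CH2:1][OH:8]`, is a short chain: C1 carries O8, which bears H8, and C1 also carries H1, another hydrogen and a methylene group that leads on to a methoxy group. The imine, `C/[N:9]=[CH:3]/C(C)C`, has a double bond between C3 and N9. C3 carries an isopropyl group and one hydrogen, and N9 carries a methyl group. H8 and H1 are the two hydrogens that change partners. O8-H8 breaks and H8-N9 forms, which puts H8 on the imine nitrogen. H1-C1 breaks and H1-C3 forms, which puts H1 on the imine carbon. C1-O8 rises to a double bond and C3-N9 drops to a single bond. New on the right are an aldehyde, `COC[CH:1]=[O:8]`, with one hydrogen on C1, and a secondary amine, `C[NH:9][CH2:3]C(C)C`, with two hydrogens on C3 and one on N9. On geometries from B3LYP-D3(BJ)/def2-SVP throughout: electronic energies in the gas phase, with barriers from the separated molecules. -7.8 kcal/mol: by so much this step's barrier moves from B3LYP/def2-SVP, 26.7 kcal/mol, to B3LYP-D3(BJ)/def2-SVP, 18.9 kcal/mol. In its class 188 steps are computed alike, median move -6.4 kcal/mol; eight of ten are found in the span from -7.8 kcal/mol to -5.1 kcal/mol: this step lies at the lower edge of that span. The rule to carry over to a next step of this class computed alike: barrier at B3LYP/def2-SVP plus the class's median gives the barrier at B3LYP-D3(BJ)/def2-SVP, within 1.4 kcal/mol for eight of ten or more of the steps counted. This step's own two misses: 7.8 kcal/mol with nothing added, 1.4 kcal/mol with the median added (20.3 kcal/mol against 18.9 kcal/mol); the second is within the allowance. The 188 steps counted do not include this step. With the geometries unchanged, a better level, ωB97M-V/def2-TZVP, gives this step a barrier of 29.7 kcal/mol.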